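Which bonds have to be made and broken in `COC(=O)[C:9]#[N+:3][S-:6].C=CC(=O)[CH:2]=[CH2:1]>>C=CC(=O)[C@H:2]1[C:9](C(=O)OC)=[N:3][S:6][CH2:1]1`, and how high is the barrier for it?

The step drawn here, read from left to right, is a 1,3-dipolar cycloaddition of a nitrile sulfide to an alkene.

Two bonds have to be made, C9-C2 and S6-C1, and none is broken outright. Two bonds lose order in the same step: C9-N3, a triple bond in the drawing of the nitrile sulfide, is a double bond in the product, and C2-C1 drops to a single bond.

Take each molecule in turn. The nitrile sulfide is a chain of three atoms, C9, N3 and S6. C9 carries the methyl ester group and is triple-bonded to N3. N3 bears a formal positive charge. S6, at the end of the chain, bears a formal negative charge and is joined to N3 alone. The two ends of the chain, C9 and S6, are the atoms that take on new partners.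

The other molecule is a divinyl ketone: a carbonyl carbon with a vinyl group on either side. One of these vinyl groups reacts. Its inner carbon, C2, is bonded to the carbonyl carbon and bears one hydrogen; its outer carbon, C1, is a methylene end. The other vinyl group, the ketone carbonyl and the ester group are drawn unchanged.

C9 pairs with C2 and S6 pairs with C1, so the methylene end ends up on sulfur. The product has a new five-membered ring of C2, C9, N3, S6 and C1, and both formal charges are gone. C9 bears the ester group, and C2 is now a stereocentre bearing the carbonyl side chain.

The geometries come from B3LYP-D3(BJ)/def2-SVP; the barriers, electronic energies in the gas phase, count from the complex of the two partners. The two molecules first bind to a complex that lies 5.3 kcal/mol below them at M06-2X/def2-TZVP; from the separated molecules the saddle point stands at 4.1 kcal/mol: the barriers here count from the complex, where the climb starts. This step's barrier reads 9.4 kcal/mol at M06-2X/def2-TZVP and 8.1 kcal/mol at ωB97M-V/def2-TZVP, a move by -1.3 kcal/mol. Its class, 667 steps computed alike, has a median of -0.9 kcal/mol for that change, with eight of ten from -1.5 kcal/mol to -0.3 kcal/mol: this step lies inside that span. The barrier at M06-2X/def2-TZVP with the class's median added came within 0.6 kcal/mol of the barrier at ωB97M-V/def2-TZVP in eight of ten or more of these steps: allow for as much on a next step of the class. For this step the sum is 8.5 kcal/mol and the barrier at ωB97M-V/def2-TZVP 8.1 kcal/mol: 0.4 kcal/mol apart, within the allowance; taken as it is, the barrier at M06-2X/def2-TZVP misses that at ωB97M-V/def2-TZVP by 1.3 kcal/mol; this step is itself among the 667 steps counted.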